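The question is how high the barrier of `C[C:6]1(/[C:2](N)=[N:5]/N)C[CH2:7]1>>C[C:6]1=[C:2](N)[N:5](N)[CH2:7]C1` stands and what its transition state looks like.

At first sight the forecaster pictured a ring expansion, with the methylene carbon C7 moving from C6 onto N5 across the carbon-nitrogen double bond. The drawn reactant has a three-membered ring of C6, C7 and one further carbon. C6 bears a methyl group and C2, while C2 bears an amino group and a double bond to N5, which carries a second amino group. The product has a five-membered ring holding C6, C2, N5, C7 and that further carbon. So C6-C7 breaks and C7-N5 forms, while C6-C2 rises to a double bond and C2-N5 drops to a single bond.

The forecaster reasoned that the electrons of the C6-C7 sigma bond would flow into a new pi bond between C6 and C2. In the forecaster's view the pi electrons of the old double bond would be pushed onto N5, and N5 would then attack C7 with its newly gained lone pair. The forecaster argued that the amino groups on C2 and N5 should help, since they would stabilise positive character at C7 and C2 and make N5 a good nucleophile, but it was mistaken about C7, which is separated from both groups by the saturated carbon C6. It thought the methyl group on C6 would help the tertiary carbon release the methylene. The forecaster judged that the shift should still be awkward, because C7 would have to be bound to C6 and N5 at once. It reasoned that the gas phase would give a partly zwitterionic transition state no help. The forecaster guessed a definite figure for the barrier by weighing this help against this awkwardness. The forecaster reasoned that bond breaking and bond making should be coupled, so it expected C6-C7 to be well stretched and C7-N5 still long, the two at roughly equal lengths. The forecaster judged that the rearrangement should release energy but be tight, and it concluded that the transition state should be central.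

Now to the calculation. What follows is electronic energy at ωB97M-V/def2-TZVP on geometries from B3LYP-D3(BJ)/def2-SVP in the gas phase wherever nothing else is named, with each barrier counted from the minimum at the reactant end of the path. The climb from the reactant comes out as a barrier of 62.0 kcal/mol in electronic energy above the minimum at the reactant end of the path at ωB97M-V/def2-TZVP//B3LYP-D3(BJ)/def2-SVP in the gas phase. The blind forecast of 36.0 kcal/mol for the barrier in electronic energy above the minimum at the reactant end of the path at ωB97M-V/def2-TZVP//B3LYP-D3(BJ)/def2-SVP in the gas phase lies 26.0 kcal/mol under the calculated value. For the step as a whole the calculation has a reaction energy of -6.0 kcal/mol in electronic energy between the minima at the two ends of the path at ωB97M-V/def2-TZVP//B3LYP-D3(BJ)/def2-SVP in the gas phase.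

The saddle point carries a single imaginary frequency of 379i cm-1, and the path runs in one stage. C7-N5 makes up 61% of the stretching of the two forming and breaking bonds in the imaginary mode, and C6-C7 makes up 39% of the stretching of the two forming and breaking bonds in the imaginary mode.

Next come the two bonds themselves. The breaking ring bond runs from C6-C7 at 1.51 Å at the reactant end of the path to C6-C7 at 2.19 Å at the transition state. The forecast of 2.10 Å for C6-C7 is 0.09 Å shorter than the calculated value and counts as a hit. On the nitrogen side the new bond has C7-N5 at 1.47 Å at the product end of the path, set beside C7-N5 at 2.39 Å at the transition state. The forecast of 2.15 Å for C7-N5 is 0.24 Å shorter than the calculated value.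

By bond order is meant the Wiberg bond order in the IAO basis, by charge the IAO charge, at B3LYP-D3(BJ)/def2-SVP. The same two bonds show a C7-N5 bond order of 0.30 at the transition state and a C6-C7 bond order of 0.45. Along the chain from C6 through C2 to N5 stand a C6-C2 bond order of 1.26 and a C2-N5 bond order of 1.46. How far have the forming and breaking bonds come? C7-N5 stands at 29% of its change in bond order, and C6-C7 stands at 53% of its change in bond order. C6-C7 is further along than C7-N5 at the transition state. The two forming and breaking bonds have made 41% of their change in bond order on average at the transition state, with a synchronicity of 0.71 at the transition state. The blind forecast that the transition state would be central holds: this is a central transition state.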